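`c1csc([C:4]#[N+:6][O-:2])c1.C/[CH:3]=[CH:9]\Br`

At the reactant end of the path the drawn molecules are two, and C4, C9, O2 and C3 carry only the bonds they start with. One molecule is `c1csc([C:4]#[N+:6][O-:2])c1`. Its thiophene ring bears, on the carbon next to sulfur, the chain C4, N6, O2. C4 and N6 are joined by a drawn triple bond, N6 has a formal plus charge and O2 a formal minus charge. The other molecule is `C/[CH:3]=[CH:9]\Br`. C3 and C9 are joined by a double bond, C3 bears a methyl group and C9 a bromine atom, and these two substituents are drawn on the same side of the double bond.

Drawn whole, the step reads `c1csc([C:4]#[N+:6][O-:2])c1.C/[CH:3]=[CH:9]\Br>>C[C@H:3]1[O:2][N:6]=[C:4](c2cccs2)[C@H:9]1Br`.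

As drawn, from left to right, this step is a 1,3-dipolar cycloaddition of a nitrile oxide to an alkene.

The drawing shows which bonds must change. Two bonds form: C4-C9 joins the carbon of the chain to the carbon with the bromine, and O2-C3 joins the oxygen to the carbon with the methyl group. C9-C3 drops to a single bond. Between C4 and N6 the product shows a double bond, and the formal charges on N6 and O2 are gone. The product `C[C@H:3]1[O:2][N:6]=[C:4](c2cccs2)[C@H:9]1Br` holds a five-membered ring of O2, N6, C4, C9 and C3, with the thiophene ring on C4. Open are the lengths of the two new bonds along the path, the place of the transition state and its height.

Energies and bond orders enter from here. Here the level is B3LYP-D3(BJ)/def2-SVP in the gas phase, energies are told in electronic energy and a barrier is measured from the complex of the two partners, save where something else is named. Bond orders are Wiberg bond orders in the IAO basis.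

What lengths do C4-C9 and O2-C3 have on the climb to the saddle point? At 24% of the stretch of the path in which the bonds change, the electronic energy at B3LYP-D3(BJ)/def2-SVP in the gas phase is 16.1 kcal/mol above the complex of the two partners, with C4-C9 at 2.32 Å (bond order 0.19), O2-C3 at 2.33 Å (0.16).

Where does the transition state lie? 34% of the stretch of the path in which the bonds change lies before the transition state.

How far have the bond changes come there? Judged by how far the bond changes have come at the transition state, 28% on average (under 40% early, over 60% late), the transition state is early; the per cent of the stretch says where it lies on the way, which is another measure.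

How high does the saddle point stand? The calculation places it at a 17.2 kcal/mol barrier in electronic energy above the complex of the two partners at B3LYP-D3(BJ)/def2-SVP in the gas phase. Beside it stands a 19.4 kcal/mol barrier in electronic energy above the complex of the two partners at ωB97M-V/def2-TZVP//B3LYP-D3(BJ)/def2-SVP in the gas phase.

The path runs in one stage.

How far have C4-C9 and O2-C3 come near the close of the stretch in which the bonds change? At 96% of the stretch of the path in which the bonds change, the electronic energy at B3LYP-D3(BJ)/def2-SVP in the gas phase is 24.7 kcal/mol below the complex of the two partners, with C4-C9 at 1.55 Å (bond order 0.97), O2-C3 at 1.62 Å (0.82).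

Still, the point at 96% of that stretch is not the path's end: its energy stands 13.0 kcal/mol above the minimum at the product end of the path. The calculation gives a -37.7 kcal/mol reaction energy in electronic energy between the minima at the two ends of the path at B3LYP-D3(BJ)/def2-SVP in the gas phase. This step's reaction energy is better taken from ωB97M-V/def2-TZVP, which on the same geometries gives -46.0 kcal/mol.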